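`[H]/N=[C:2](/C(C)=C\N)[NH:5][C-:6]=[NH2+:7]`

Student: Which bonds change in these two computed steps when they are laid end to end, and how high do the saddle points stand?

Tutor: Look at the bond C2-N5, which breaks in the opening step. You find it in the starting molecule, `[H]/N=C(N[C-]=[NH2+])/C(C)=C\N`, written with labels as `[H]/N=[C:2]([NH:5][C-:6]=[NH2+:7])/[C:8](C)=[CH:9]\N`. C2 is the carbon of an imine group. Besides its double bond to an unlabelled nitrogen it holds C8 on one side and N5 on the other. N5 carries one hydrogen and is bonded to C6. C6 is drawn with a formal negative charge and bears no hydrogen. It is double-bonded to N7, which carries two hydrogens and the formal positive charge. C2, N5 and C6 stand in a row: C2 and C6 are both attached to N5 and not to each other. On the other arm, C8 bears a methyl group and is double-bonded to C9, and C9 bears one hydrogen and an amino group.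

What does the first step do with that row of three atoms? In the calculation in step 1 C2-C6 forms and C2-N5 breaks. The product is `[H]/N=C(N)/C(=N\[H])C(C)=CN`, with labels `[H]/N=[C:2]([C:8](C)=[CH:9]N)\[C:6](=[N:5]\[H])[NH2:7]`. Read it against the reactant. C2 is attached to N5 in the reactant and to C6 in the product, while N5 and C6 are bonded in both. In the product C6 has three neighbours: C2, N5 and N7. Both formal charges are gone. C6-N5 rises to a double bond and C6-N7 drops to a single bond. N7 is a plain amino nitrogen in the product, and N5 is an imine nitrogen with one hydrogen. C2 keeps its own imine nitrogen and C8.

Now the picture between these two. Three of the four atoms whose bonds change, C2, N5 and C6, form a ring at the saddle point, and N7 lies outside it. How long are the two sides of that ring that meet at C2? The optimised geometry has C2-N5 at 1.68 Å and C2-C6 at 1.69 Å at the saddle point of step 1. A word on the measures that come next: the charges are IAO charges and the bond orders are of Wiberg's kind, in the IAO basis, at B3LYP-D3(BJ)/def2-SVP on the data set's geometries. How much bonding do those two sides hold? That picture carries a C2-N5 bond order of 0.58 at the saddle point of step 1 and a C2-C6 bond order of 0.61. Around C6 it shows a C6-N5 bond order of 1.44 and a C6-N7 bond order of 1.34.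

One atom, one label, from the first structure to the last: that is our bookkeeping. Among like atoms of a molecule the calculations do not say which one carries a label on.

Take the product just drawn as the reactant of the second step. C6 and C9 are the two tips of a run of four carbons, with no bond drawn between them. Inside the run, C6 is bonded to C2, C2 to C8, and C8 is double-bonded to C9. The amino group and one hydrogen stand on C9, the methyl group on C8. Which pair is joined and which is parted? Here in step 2 C6-C9 forms and C2-C6 breaks. The product is `[H]/N=C(\N)[C@@H](N)C(C)=C=N`, with labels `[H]/[N:5]=[C:6](/[C@@H:9](N)[C:8](C)=[C:2]=N)[NH2:7]`. In it C9 has four single bonds: to hydrogen, to its amino group, to C8 and to C6, and it is drawn as a stereocentre. C8-C9 drops to a single bond and C2-C8 rises to a double bond. C2 has two double bonds in the product, one to C8 and one to its nitrogen, and nothing else. C6 keeps N5 as its imine nitrogen and N7 as its amino nitrogen.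

The reacting atoms C2, C8, C9 and C6 form a ring of four atoms at the saddle point. How wide is that ring at C6? The computed structure has C6-C9 at 2.21 Å and C2-C6 at 1.91 Å at the saddle point of step 2. The bond orders of this pair are a C6-C9 bond order of 0.29 and a C2-C6 bond order of 0.49. For the two ring bonds at C8 the calculation finds a C2-C8 bond order of 1.58 and a C8-C9 bond order of 1.04.

From the first structure to the last, by the labels: C6-C9 is there at the end and was not at the start; C2-N5 was there at the start and is not at the end; C2-C6 forms and breaks again on the way.

That is the chemistry as the drawings and the saddle points show it. How high do the two saddle points stand, and what is the joining of the two entries worth?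

A barrier counts from the molecule before its step, optimised on its own; all energies are electronic energies, without zero-point or thermal corrections, at B3LYP-D3/TZVP in the gas phase. From the RGD1 data set come the energies, at B3LYP-D3/TZVP; from us the bond orders and charges, at B3LYP-D3(BJ)/def2-SVP on its geometries; the set tied each saddle point to its reaction by a trained classifier and reports no path followed from any of them at a DFT level. The data set lists step 1 in the opposite direction: there the side told here as the reactant is listed as the product, and the barrier told here is counted from the data set's own energies of the saddle point and of that side. The numbers do not say that a molecule would take this road: the data set holds each step as an entry of its own, and the joining is ours: one entry's product is the next entry's reactant, and its energies in the two entries agree within 0.05 kcal/mol. Step by step, in kcal/mol from the starting molecule, a minus sign for below: barrier 40.7, saddle point 40.7, product -23.0; barrier 79.8, saddle point 56.8, product -7.5.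

For the molecule between the two steps, from the product of step 1 the way back is lower than the way on: 63.7 kcal/mol back over step 1's saddle point, 79.8 kcal/mol on over step 2's. On the two barriers: judged by electronic energy, step 2 is the slowest step of this chain: its barrier, 79.8 kcal/mol, is the largest, and it is also the largest rise to any later saddle point. On the top of the profile: the saddle point of step 2, 56.8 kcal/mol above the starting molecule, is the highest point of this chain. As for the third structure, this chain ends 7.5 kcal/mol below the starting molecule. For the height of the second saddle point: the product of step 1 lies 23.0 kcal/mol below the starting molecule; step 2's barrier is 79.8 kcal/mol; so its saddle point lies 56.8 kcal/mol above the starting molecule.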